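The bonds at stake in `C[C@@H]1[C@@H](C)[C@H:3]2[CH:2]=[CH:9][C@@H:5]1[C:6](=O)[O:8]2>>O=[C:6]=[O:8].C[C@@H]1[C@@H](C)[CH:3]=[CH:2][CH:9]=[CH:5]1` are C5-C6 and C3-O8: both break, and no new link forms between atoms that were apart. The starting material is a lactone. Its all-carbon ring has six atoms and one double bond. C5 carries the carbonyl carbon C6, C6 is joined to the oxygen O8, and O8 is joined to C3. The double bond lies between C2 and C9, with C2 joined to C3 and C9 joined to C5. C3 and C5 each carry one hydrogen. Next to each of them stands a ring carbon with a methyl group and a hydrogen, and those two carbons are joined to each other. C6 and O8 leave as carbon dioxide, where O8-C6 rises to a double bond. On the hydrocarbon side, C2-C3 rises to a double bond where O8 has gone from C3, C5-C9 rises to a double bond where C6 has gone from C5, and C9-C2 drops to a single bond, giving a conjugated diene in the ring. The numbers of 42 reactions of our own computing, each, as drawn, a retro-Diels-Alder loss of carbon dioxide from the bicyclic adduct of a 2-pyrone and an alkene, stand together on a card (a summary in numbers, counted over reactions of one class) of this reaction's class; without exception they start from the adduct of a 2-pyrone and an (E)-1,2-disubstituted alkene. All energies here are electronic, at ωB97M-V/def2-TZVP//B3LYP-D3(BJ)/def2-SVP in the gas phase, and a barrier is measured from the minimum at the reactant end of the path. The card's median barrier is 38.3 kcal/mol, and eight of ten of its barriers lie between 35.5 kcal/mol and 39.2 kcal/mol. As an estimate for a member left out, the median of the others has a mean absolute error of 1.2 kcal/mol; for 76% of the members it lies within two kcal/mol. Without this reaction in the count the card's median, its estimate, is 38.3 kcal/mol. This reaction's calculated barrier is 38.5 kcal/mol. This reaction's barrier falls inside the span of eight of ten of the card's barriers. The estimate came out 0.2 kcal/mol too low, a miss smaller than the card's mean error of 1.2 kcal/mol. At the saddle point, for C5-C6 eight of ten of the card's reactions have 1.77 Å to 1.89 Å, the card estimates 1.79 Å, and the calculation gives 1.78 Å; for C3-O8 eight of ten of the card's reactions have 2.08 Å to 2.22 Å, the card estimates 2.18 Å, and the calculation gives 2.21 Å.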